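`[H]/[N:10]=[C:13](/C)[C@H:8](N)[O:11]O>>C[C@@:13]1([O:11]O)[NH:10][C@@H:8]1N` is the first reaction. Its four named atoms sit on an open chain. C8 is a saturated carbon that bears one hydrogen, an amino group and O11, and it is bonded to C13. O11 is the oxygen of a hydroperoxy group that is attached to carbon, and its partner oxygen carries the terminal hydrogen. C13 is the carbon end of a carbon-nitrogen double bond, and it bears a methyl group besides its bond to C8. N10 is the nitrogen end of that double bond, and it carries one hydrogen. The molecule counts three carbons, two nitrogens and two oxygens, with one double bond and no ring.

Across the arrow the hydroperoxy group changes its carbon. C8-O11 breaks and C13-O11 forms, which moves O11 from C8 to the neighbouring C13 with the oxygen-oxygen bond left intact. C8-N10 forms as well, and C13-N10 drops to a single bond. Those changes close a three-membered ring of C8, N10 and C13. Two bonds form and one breaks, and the one double bond of the reactant is gone from the product. What stands at the end that was absent at the start is the ring itself, with N10 between two carbons and still bearing its hydrogen. C13 is now a saturated carbon with four different neighbours: the methyl group, O11, N10 and C8. C8 keeps its hydrogen and its amino group, and has exchanged O11 for N10. At the transition state of the calculation the reacting atoms C8, N10, C13 and O11 form a ring of four atoms.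

`N[C:5](=[CH2:7])[C:9]1(N)C[CH:4]1[CH3:12]>>N/[C:5]([CH3:7])=[C:9](/N)C[CH:4]=[CH2:12]` is the second reaction. Its named atoms number six, and one of them is a hydrogen. C5 is a carbon of a carbon-carbon double bond; it bears an amino group and is bonded to C9. C7 is the methylene end of that double bond, with two hydrogens. C9 is a carbon of a three-membered ring, and it bears an amino group of its own. C4 is a ring carbon too, with one hydrogen and a methyl group on it, and the third ring atom is an unlabelled methylene carbon. C12 is the carbon of that methyl group, and H12 is one of its three hydrogens. The molecule counts six carbons and two nitrogens, with one double bond and one ring.

Across the arrow H12 moves from C12 to C7: C12-H12 breaks and C7-H12 forms. The methylene end at C7 has become a methyl group, and the methyl group at C12 has become a methylene end. C9-C4 breaks, and the three-membered ring opens. The unlabelled methylene carbon stays bonded to both C9 and C4, and in the product it is the one carbon that links them. C4-C12 rises to a double bond, C9-C5 rises to a double bond, and C7-C5 drops to a single bond. One bond forms and two break, and the product has two double bonds and no ring. Its two amino groups now sit on the two carbons of one double bond, and the other double bond stands at the end of the chain. At the transition state of the calculation the reacting atoms C7, C5, C9, C4, C12 and H12 form a ring of six atoms.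

Side by side, the two drawings share a few features. Each reaction turns one uncharged molecule into one uncharged molecule, with nothing split off. Each carries a methyl group and amino groups, one amino group in the first reaction and two in the second. A three-membered ring appears in both, on opposite sides of the arrow: in the product of the first reaction and in the reactant of the second. That ring has a nitrogen in it in the first reaction and is all carbon in the second. The kinds of bond that change are different too: carbon-nitrogen and carbon-oxygen bonds in the first reaction, carbon-carbon and carbon-hydrogen bonds in the second. The first reaction changes four bonds and the second six. The first reaction moves a whole group between neighbouring carbons, and the second moves a single hydrogen between two carbons. Oxygen appears in the first reaction alone. In the second reaction H12 sits at two of the changing bonds. For the two reactions as drawn, one or more of the bonds that form or break in the second reaction end at a hydrogen atom, in the first reaction none does; both start from one molecule and end as one; the two are paired because their electronic barriers lie within 5.0 kcal/mol, their heavy atoms within three, they share no molecule and are not of one class.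

Each barrier is counted from the minimum at the reactant end of the path; all stand at ωB97M-V/def2-TZVP on geometries from B3LYP-D3(BJ)/def2-SVP in the gas phase. Zero-point and thermal terms come from a frequency calculation at B3LYP-D3(BJ)/def2-SVP, at 298.15 K. From electronic energy to free energy, the first reaction's barrier in kcal/mol reads 52.7 (electronic energy), 50.6 (zero-point energy added), 50.2 (enthalpy), 51.5 (free energy, harmonic, 1 atm), 51.3 (free energy, low modes after Grimme, 1 M). From electronic energy to free energy, the second reaction's barrier in kcal/mol reads 55.5 (electronic energy), 51.5 (zero-point energy added), 51.2 (enthalpy), 52.3 (free energy, harmonic, 1 atm), 51.9 (free energy, low modes after Grimme, 1 M).

Each left-hand side in the drawings carries one molecule. From 1 atm to 1 M neither free-energy barrier moves: in each reaction one species becomes one saddle point. What is left of the last step once the standard state is set aside, about -0.2 in the first reaction and about -0.3 kcal/mol in the second, is the low modes' treatment after Grimme.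

In electronic energy the second reaction's barrier is the higher by 2.8 kcal/mol; in free energy (low modes after Grimme, 1 M) the two lie within 1.0 kcal/mol of each other: the gap has closed to within that mark. Zero-point energy gives +1.9, the step to enthalpy -0.1, the step to free energy +0.2 and the last step +0.2 kcal/mol to the first reaction's barrier less the second's: in sum +2.2 kcal/mol, from -2.8 kcal/mol in electronic energy to -0.6 kcal/mol in free energy (low modes after Grimme, 1 M); a plus raises the first reaction's barrier against the second's. Of the four steps zero-point energy moves the gap most; in 74 of every 100 pairs of this kind (a hydrogen at the changing bonds in one reaction alone; both from one molecule to one) drawn as this one is, computed alike, in which one step leads at all, the same step leads. Zero-point energy shifts the second reaction's barrier by -4.0 and the first reaction's by -2.1 kcal/mol; 1.9 kcal/mol lies between the two steps, and the lower one is the second reaction's.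

In the second reaction C12-H12 breaks, a bond of the methyl group that hangs on C4 of the three-membered ring. The first reaction has eight modes above 2,500 cm-1 in the reactant and eight at the saddle point; the second has twelve and eleven; in both the first count equals the number of bonds to hydrogen atoms; in the second reaction one bond to hydrogen breaks, C12-H12, and one such mode is missing at the saddle point; in the first reaction none breaks and none is missing. Both drawings carry bonds to hydrogen on amino and methyl groups, and for their stretches and for everything else the calculation finds that of the two zero-point steps the modes above 2,500 cm-1 give -1.0 in the first reaction and -4.4 kcal/mol in the second, 3.4 kcal/mol apart, the lower in the second reaction; all other modes together give -1.1 in the first and +0.4 kcal/mol in the second. Returning to the three-membered ring that closes in the first reaction and the one that opens in the second, in this pair, as in 79 of 100 of its kind, the lower zero-point step is that of the reaction with a hydrogen among the atoms whose bonds form or break; here every pair of the kind is counted, whichever step leads, and only the two zero-point steps are compared. In the second reaction one stretch of a bond to hydrogen, a mode above 2,500 cm-1, is there in the reactant and not at the saddle point: that of the bond that breaks; its zero-point energy comes off the barrier; the modes above 2,500 cm-1 put 3.4 kcal/mol between the two zero-point steps, and all other modes together take back 1.5 kcal/mol of it.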